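`N[N:7]([NH:8][OH:4])[CH3:3]>>[CH4:3].[NH2+]=[N:7][NH:8][O-:4]`

Drawn out, this is a short chain with a methyl group and an amino group on one nitrogen, and a hydroxylamine end next door. Methane leaves: C3-H4 forms, C3-N7 breaks, O4-H4 breaks. Is it the carbon of the methyl group whose charge changes by the greatest amount on the way to the transition state?

The reactant is `N[N:7]([NH:8][OH:4])[CH3:3]`, and the products are `[CH4:3]` and `[NH2+]=[N:7][NH:8][O-:4]`. The reacting atoms close a ring of five atoms at the transition state. For methane and its nitrogen-oxygen partner, the product end of the path is one complex in which the product molecules lie side by side.

The IAO charges on the named atoms, at B3LYP-D3(BJ)/def2-SVP, in e, each at the reactant end of the path, at the transition state and at the product end: N7 -0.06, -0.05, -0.13; C3 -0.30, -0.62, -0.54; H4 0.32, 0.26, 0.14; O4 -0.47, -0.44, -0.51; N8 -0.12, 0.01, 0.21.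

C3 is the methyl carbon, attached to N7 in the reactant and to H4 in methane, and among the named atoms C3 has become more negative by 0.32 e on the way to the transition state, more than any other. N8 is the chain nitrogen that sits between N7 and the oxygen O4, and on the way to the transition state N8 has become more positive by 0.13 e: the largest such shift among the named atoms.

Bond by bond, the Wiberg order (IAO basis, at B3LYP-D3(BJ)/def2-SVP) at the reactant end of the path, the transition state, the product end: C3-H4 0.00, 0.30, 0.97; C3-N7 1.00, 0.41, 0.00; O4-H4 0.87, 0.61, 0.01; N7-N8 1.06, 1.26, 1.47; N8-O4 0.94, 1.04, 1.27.

The methyl group has to let go of nitrogen and pick up the hydroxyl hydrogen within the same step; of the bonds that form or break, C3-N7, which breaks, has come furthest at the transition state, 59% of its change in bond order, and C3-H4, which forms, least, 30%.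

Over the bonds that form or break (C3-H4, C3-N7 and O4-H4), and not over those that only change their order, the synchronicity at the transition state comes to 0.76; at 1 all of them would have gone through the same share of their change in bond order.

The Wiberg orders of an atom's own changing bonds, summed at the reactant end of the path, then at the transition state, then at the product end: C3 (C3-H4 and C3-N7): 1.00, 0.71, 0.97, with its lowest value at the transition state; N8 (N7-N8 and N8-O4): 2.00, 2.30, 2.74, with a value at the transition state that is neither its lowest nor its highest by as much as 0.10.

For this loss of methane from the methyl-bearing nitrogen the calculation gives a barrier of 55.4 kcal/mol in electronic energy above the minimum at the reactant end of the path at ωB97M-V/def2-TZVP//B3LYP-D3(BJ)/def2-SVP in the gas phase.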